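Let us put the step on the board and read it slowly: `C1CC[C@]([C:9]([O-:3])=O)(C2=C1[C@](CCc1ccoc1)(C)[C@@H](CC2)C)C.[CH3:8][Br:1]>>C[C@]1([C:9]([O:3][CH3:8])=O)CCCC2[C@](CCc3ccoc3)(C)[C@H](C)CCC1=2.[Br-:1]`. We begin with the neighbours of the reacting atoms. O3 is one of the two oxygens of a carboxylate group, and it carries the formal negative charge as drawn. Its carbon, C9, also bears a carbonyl oxygen and hangs on a quaternary ring carbon with a methyl group. That ring carbon belongs to a skeleton of two fused six-membered rings that share a carbon-carbon double bond. A furan ring stands on a two-carbon chain at a second quaternary carbon, at the far side of the skeleton. The other partner is much plainer: C8 is a methyl carbon with three hydrogens, and its one further neighbour is Br1.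

Now the bonds. Two change as drawn: O3-C8 forms and C8-Br1 breaks. The formal negative charge stands on O3 on the left and on Br1 on the right. In kind, the step is a halide displacement at carbon by a carboxylate.

That gives us several open questions. How long are the two bonds at the saddle point? What angle do O3, C8 and Br1 make there? What happens inside the carboxylate? Which partner gives up charge? And how large is the barrier?

Let us take the geometry. The saddle point shows lengths of 2.02 Å for O3-C8 and 2.38 Å for C8-Br1 in the transition state. For the outer pictures, the reactant side has C8-Br1 measuring 1.97 Å at the reactant end of the path, and the product side has O3-C8 of length 1.44 Å at the path's product end. Turning to the three atoms in the reacting line, the computed structure has O3-C8-Br1 at 176° at the saddle.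

We need one convention for the electronic side: Wiberg bond orders and charges come from GFN2-xTB. At the saddle point we find a bond order of 0.33 for O3-C8 at the transition state and a bond order of 0.56 for C8-Br1. Inside the carboxylate, the same structure has a bond order of 1.40 for C9-O3.

Which way does the charge go between the partners? The substrate has given up charge at the saddle point, and the bromomethane has taken up charge at the saddle point.

That leaves the height. OrbMol v2 (a neural network potential) provided both energies and geometries. For the energy that comes next, counting starts at the partners' complex, with gas-phase free energy (Grimme's treatment of low modes, 1 atm and 298 K), except where stated. The computation shows a barrier of 13.3 kcal/mol. One initial conformer underlies the barrier. The potential imitates ωB97M-V with def2-TZVPD.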